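Start with what the reacting atoms carry in the step as drawn: `[CH:5]#[N+:2][NH-:6].COC[C:4](C(=O)OC)=[O:9]>>COC[C@:4]1(C(=O)OC)[NH:6][N:2]=[CH:5][O:9]1`. As drawn, from left to right, this step is a 1,3-dipolar cycloaddition of a nitrile imine to a carbonyl group. What do you have on the left? Two molecules. One is a chain of three atoms, C5, N2 and N6, with a hydrogen on each end atom, a formal plus charge on N2 and a formal minus charge on N6. The other is a ketone whose carbonyl carbon C4 bears a methoxymethyl group and a methyl ester group. And on the right? One neutral molecule with a ring of five atoms: C4, N6, N2, C5 and O9. Which bonds are new? Two form: C5-O9 joins the end carbon of the chain to the carbonyl oxygen, and N6-C4 joins the end nitrogen to the carbonyl carbon. Which bonds are gone? Neither molecule loses a bond outright: C5-N2 is triple on the left and double on the right, and O9-C4 drops to a single bond. What does C4 carry now? Four different neighbours, O9, N6 and the two groups from the ketone, and the drawing gives it a defined configuration. The comparison is of electronic energies in the gas phase; the geometries come from B3LYP-D3(BJ)/def2-SVP and stay the same at both levels; each reaction energy is taken between the separate, relaxed molecules of the two sides. For this step the calculation gives a reaction energy of -54.9 kcal/mol at B3LYP-D3(BJ)/def2-SVP and of -48.7 kcal/mol at B3LYP-D3(BJ)/def2-TZVP; the shift is +6.2 kcal/mol. Over 67 counted steps of this class, the same change of level shifts the reaction energy by +6.4 kcal/mol in the median, by +5.2 kcal/mol to +7.9 kcal/mol in eight of ten; this step, one of those counted, lies inside that span. Given a further step of the class, its reaction energy at B3LYP-D3(BJ)/def2-SVP plus 6.4 kcal/mol stands for the one at B3LYP-D3(BJ)/def2-TZVP; the margin is 1.5 kcal/mol, as far as that span reaches from the median; it is the shift's spread that the margin measures: how near either level comes to the true value is another matter. This step by the rule: -54.9 kcal/mol plus 6.4 kcal/mol comes to -48.5 kcal/mol; at B3LYP-D3(BJ)/def2-TZVP the calculation gives -48.7 kcal/mol, 0.2 kcal/mol away, inside the margin. This step's reaction energy is better taken from ωB97M-V/def2-TZVP, which on the same geometries gives -60.7 kcal/mol.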